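`FC(F)[C:6]#[N+:4][S-:5].CO[C:9]1=[CH:7]CCC1=O`

The open-chain partner is built on three atoms in a row, C6, N4 and S5. C6 carries a difluoromethyl group, and the carbon of that group holds two fluorine atoms and one hydrogen. C6 and N4 are joined by a triple bond. N4 carries the formal positive charge and S5 the formal negative charge, and S5 has N4 as its only neighbour. The ring partner has five ring atoms and one ketone group. In it, C9 and C7 share a double bond. C9 carries a methoxy group and stands next to the ketone carbon, while C7 carries one hydrogen and stands next to a ring methylene.

Drawn with its labels, the step is `FC(F)[C:6]#[N+:4][S-:5].CO[C:9]1=[CH:7]CCC1=O>>CO[C@:9]12C(=O)CC[C@H:7]1[S:5][N:4]=[C:6]2C(F)F`.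

Two bonds form, C6-C9 and S5-C7. C9-C7 drops to a single bond and C6-N4 drops to a double bond. The drawn product has two five-membered rings that share one bond. The new ring runs through C9, C6, N4, S5 and C7 and back to C9. C9 keeps its methoxy group and its neighbouring ketone carbon, C7 keeps its hydrogen, and C6 keeps its difluoromethyl group. The drawn product also has two stereocentres, C9 and C7.

The step drawn here, read from left to right, is a 1,3-dipolar cycloaddition of a nitrile sulfide to an alkene.

How many stages does the path have? The path has a single stage.

For the energies, barriers are counted from the complex of the two partners; unless something else is named they are given in electronic energy, in the gas phase, at B3LYP-D3(BJ)/def2-SVP. The charges are IAO charges and the bond orders are of Wiberg's kind, in the IAO basis. Look at the two pairs of atoms that the new ring needs, C6-C9 and S5-C7: at 25% of the stretch of the path in which the bonds change the electronic energy at B3LYP-D3(BJ)/def2-SVP in the gas phase is 11.9 kcal/mol above the complex of the two partners, with C6-C9 at 2.52 Å (bond order 0.11), S5-C7 at 2.68 Å (0.19).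

Where does the transition state lie? The transition state comes at 41% of the stretch of the path in which the bonds change. Judged by how far the bond changes have come, the transition state is early.

How high is the transition state? The calculation gives a barrier in electronic energy above the complex of the two partners at B3LYP-D3(BJ)/def2-SVP in the gas phase that comes to 13.9 kcal/mol. Beside it stands a barrier in electronic energy above the complex of the two partners at ωB97M-V/def2-TZVP//B3LYP-D3(BJ)/def2-SVP in the gas phase that comes to 15.9 kcal/mol.

Do C6-C9 and S5-C7 change together or one after the other? C6-C9 reaches half of its change at 60% of the stretch of the path in which the bonds change, and S5-C7 reaches half of its change at 49% of that stretch.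

Back at C6-C9 and S5-C7, at 76% of the stretch of the path in which the bonds change the electronic energy at B3LYP-D3(BJ)/def2-SVP in the gas phase is 1.3 kcal/mol below the complex of the two partners, with C6-C9 at 1.91 Å (bond order 0.67), S5-C7 at 2.13 Å (0.80). At 76% of that stretch the path is not yet at its end: the energy there lies 25.4 kcal/mol above the minimum at the product end of the path. The calculation finds a reaction energy of -26.7 kcal/mol in electronic energy between the minima at the two ends of the path at B3LYP-D3(BJ)/def2-SVP in the gas phase. With the geometries unchanged, a better level, ωB97M-V/def2-TZVP, gives this step a reaction energy of -38.5 kcal/mol.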